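`COC[N+:1](=[CH2:8])[B-:7](F)(F)[CH2:9]/[CH:4]=[CH:5]/C`

Let me start with what stays put. Both reactions share one skeleton. B7 carries two fluorines, N1, and C9. From C9 a chain runs to C4 and C5, and C5 ends in a methyl group. C4 and C5 are joined by a double bond. N1 is double-bonded to the methylene carbon C8.

Here is the methoxymethyl reaction: `COC[N+:1](=[CH2:8])[B-:7](F)(F)[CH2:9]/[CH:4]=[CH:5]/C>>COC[N:1]([CH2:8][C@H:5](C)[CH:4]=[CH2:9])[B:7](F)F`. And here is the cyclopropyl one: `C/[CH:5]=[CH:4]/[CH2:9][B-:7](F)(F)[N+:1](C1CC1)=[CH2:8]>>C[C@H:5]([CH2:8][N:1](C1CC1)[B:7](F)F)[CH:4]=[CH2:9]`.

I read the drawing. C5-C8 forms. C9-B7 breaks. C4-C9 rises to a double bond. C5-C4 drops to a single bond, and N1-C8 drops to a single bond too. The reacting atoms form a ring of six: C5, C8, N1, B7, C9, C4. Nothing else moves in the drawing.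

Now the one difference. It is the group on N1: methoxymethyl in one member, cyclopropyl, a ring of three carbons, in the other. I place it exactly. N1 is an end of neither the forming bond nor the breaking bond. It sits next to both C8 and B7, and those two atoms are the ones that matter here: C8 gains a bond and B7 loses one.

That leaves me three questions. What does the swap do to the barrier? Does it touch C5-C8? Does it touch C9-B7?

Barrier, then. Here the level is ωB97M-V/def2-TZVP//B3LYP-D3(BJ)/def2-SVP in the gas phase, energies are told in electronic energy and a barrier is measured from the reactant at its lowest located minimum, save where something else is named. Each member's transition state is a boat; the chair paths are not compared here. Going from the cyclopropyl member to the methoxymethyl member lowers the barrier in electronic energy above the reactant at its lowest located minimum at ωB97M-V/def2-TZVP//B3LYP-D3(BJ)/def2-SVP in the gas phase by 1.9 kcal/mol, from 15.4 kcal/mol to 13.5 kcal/mol.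

I go to the saddle points and take the forming bond, with C8 as my starting atom. The methoxymethyl saddle point has C5-C8 at 2.11 Å and C9-B7 at 1.88 Å at the transition state of the methoxymethyl member. I put the other one beside it. The cyclopropyl saddle point has C5-C8 at 2.10 Å and C9-B7 at 1.92 Å at the transition state of the cyclopropyl member.

I want progress as well as distance. For that, the bond orders are of Wiberg's kind, in the IAO basis, at B3LYP-D3(BJ)/def2-SVP. The two members are about the same in the C5-C8 distance, the share of its change in bond order that C5-C8 has made and the share of its change in bond order that C9-B7 has made, all at the transition state. I take that as the finding for those three quantities and move on.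

Now the breaking bond, at the B7 end. Where does C9-B7 stand in the pair? C9-B7 at the transition state of the methoxymethyl member, 1.88 Å, is shorter than that bond at the transition state of the cyclopropyl member, 1.92 Å.

Where does each saddle point sit along its path? The transition state is central in both members.

I still need the far end of the step, with the new bond made and the old one gone. The reaction energy in electronic energy between the reactant and the product, each at its lowest located minimum at ωB97M-V/def2-TZVP//B3LYP-D3(BJ)/def2-SVP in the gas phase for the cyclopropyl member, -27.4 kcal/mol, is higher than that for the methoxymethyl member, -29.0 kcal/mol.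

One more pair of barriers remains for me to set down. The barrier in electronic energy above the reactant at its lowest located minimum at B3LYP-D3(BJ)/def2-SVP in the gas phase for the methoxymethyl member, 9.6 kcal/mol, is lower than that for the cyclopropyl member, 11.8 kcal/mol.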